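What could the forecaster see? It saw the drawn structures and the list of bonds that change; it saw no energy, no length and no charge. The reactant is `CC(=O)N[C@H]1C[C@@H:5]2[CH:8]=[N:7][C@@:6]1(C)[N:4]=[N:3]2`. A six-membered ring with one nitrogen carries an acetamido group on a saturated carbon, and a bridge of two doubly bonded nitrogens spans that ring. C5 bears a hydrogen and is joined to N3 and C8. C8 is doubly bonded to N7. C6 bears a methyl group and is joined to N4 and N7. The products are `CC(=O)N[C@H]1C[CH:5]=[CH:8][N:7]=[C:6]1C` and `[N:3]#[N:4]`. C6-N4 breaks and N3-C5 breaks. C5-C8 rises to a double bond, C6-N7 rises to a double bond, C8-N7 drops to a single bond, and N4-N3 rises to a triple bond.

The drawing leaves three questions open. How far do the two breaking bonds stretch at the saddle point? How high does that point stand? Where on the path does it lie?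

The forecaster reasoned that the loss of dinitrogen and the conjugation gained in the ring would give a large driving force. The transition state should therefore come early. It expected the stability of the departing nitrogen molecule to keep the barrier below that of a thermal cycloreversion of an all-carbon adduct. The forecaster argued that the methyl group on C6 and the developing imine-like conjugation would stabilize the loosening of C6-N4. It expected less stabilization at the hydrogen-bearing C5, so N3-C5 should stretch less than C6-N4.

Each of these claims needs its number, and the lengths are the plainest place to start. How far does C6-N4 stretch? In the calculation the path runs from C6-N4 at 1.52 Å at the reactant end of the path to C6-N4 at 1.81 Å at the transition state. The forecast of 2.25 Å for C6-N4 is 0.44 Å longer than the calculated value.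

And what of the other breaking bond? The optimised structures give N3-C5 at 1.51 Å at the reactant end of the path and N3-C5 at 1.83 Å at the transition state. The forecast of 2.08 Å for N3-C5 is 0.25 Å longer than the calculated value. Set side by side, C6-N4 at the transition state, 1.81 Å, and N3-C5, 1.83 Å, are about the same.

How high is this saddle point? A height needs a stated reference. Barriers are counted from the reactant at its lowest located minimum; unless something else is named they are given in electronic energy, in the gas phase, at ωB97M-V/def2-TZVP//B3LYP-D3(BJ)/def2-SVP. In the calculation, the barrier in electronic energy above the reactant at its lowest located minimum in the gas phase, always with the saddle point and the minima on both sides as optimised at B3LYP-D3(BJ)/def2-SVP, comes to 6.8 kcal/mol at B3LYP-D3(BJ)/def2-SVP, 5.7 kcal/mol at B3LYP-D3(BJ)/def2-TZVP, 9.7 kcal/mol at M06-2X/6-31G(d), 10.5 kcal/mol at ωB97X-D/def2-TZVP and 10.4 kcal/mol at ωB97M-V/def2-TZVP. The blind forecast of 27.0 kcal/mol for the barrier in electronic energy above the reactant at its lowest located minimum at ωB97M-V/def2-TZVP//B3LYP-D3(BJ)/def2-SVP in the gas phase lies 16.6 kcal/mol over the calculated value.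

And how do the two ends of the step compare? The step carries a -34.7 kcal/mol reaction energy in electronic energy between the separate, relaxed molecules of the two sides at ωB97M-V/def2-TZVP//B3LYP-D3(BJ)/def2-SVP in the gas phase.

That leaves the position of the saddle point on the path, and lengths alone cannot settle it. Bond orders are needed here, and bond orders are Wiberg bond orders in the IAO basis and charges are IAO charges, at B3LYP-D3(BJ)/def2-SVP. The saddle point shows a C6-N4 bond order of 0.57 at the transition state and an N3-C5 bond order of 0.58. Among the bonds that change in order, the calculation has a C6-N7 bond order of 1.25, a C5-C8 bond order of 1.24 and a C8-N7 bond order of 1.59. The bridge itself stands at an N4-N3 bond order of 2.32.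

Has charge moved along with these bonds? On the methyl-bearing carbon the charge runs from 0.17 e on C6 at the reactant end of the path to 0.18 e on C6 at the transition state. On the other bridgehead it runs from -0.08 e on C5 at the reactant end of the path to -0.10 e on C5 at the transition state.

What does the motion across the saddle point look like? The optimised structure has a single imaginary frequency of 500i cm-1. In that mode, C6-N4 makes up 44% of the stretching of the two breaking bonds in the imaginary mode, and N3-C5 makes up 56% of the stretching of the two breaking bonds in the imaginary mode.

Do the two bonds keep pace along the way? Along the path N3-C5 and C6-N4 change together, and the path has a single stage. Measured by bond order, C6-N4 stands at 37% of its change in bond order at the transition state, and N3-C5 stands at 38% of its change in bond order. At the transition state, N3-C5 and C6-N4 are about equally far along. On average the two breaking bonds stand at 38% of their change in bond order at the transition state. As to the place of the saddle point on the path, the blind forecast that the transition state would be early holds: this is an early transition state.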